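Which bonds change in the step `O=C(C(F)(F)F)/[CH:6]=[CH:4]/[CH2:1][O:8][CH:9]=[CH2:3]>>O=C(C(F)(F)F)[C@@H:6]([CH2:3][CH:9]=[O:8])[CH:4]=[CH2:1]`, and what barrier does the calculation give for it?

The bond C3-C6 has to form and the bond O8-C1 has to break. The step drawn here, read from left to right, is a Claisen-type [3,3]-sigmatropic rearrangement of an allyl vinyl or allyl aryl ether, sulfide or amine.

The reactant is an open-chain ether. On one side of O8 stands a vinyl group, the double bond C3-C9 with C3 as its methylene end. On the other side O8 is bound to the methylene carbon C1, and C1 is bound to C4 of the trans double bond C4-C6. C6 carries a trifluoroacetyl group, a ketone carbonyl that bears the trifluoromethyl group. In the same step C9-O8 rises to a double bond, C1-C4 rises to a double bond, C3-C9 drops to a single bond and C4-C6 drops to a single bond. At the saddle point the six atoms C1, C4, C6, C3, C9 and O8 form a ring in a chair shape, and the carbonyl group on C6 is s-cis. The product is an aldehyde: the new bond C3-C6 ties the methylene carbon C3 to C6, which now bears a hydrogen, the trifluoroacetyl group and a vinyl group with C1 as its methylene end.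

Electronic energies in the gas phase, barriers from the reactant at its lowest located minimum; both levels on geometries from B3LYP-D3(BJ)/def2-SVP. 33.2 kcal/mol at B3LYP/def2-SVP, 29.1 kcal/mol at B3LYP-D3(BJ)/def2-SVP: this step's barrier moves by -4.1 kcal/mol between the two. That move has a median of -3.3 kcal/mol in its class (2,184 steps computed alike) and runs from -5.2 kcal/mol to -1.6 kcal/mol in eight of ten: this step lies inside that span. A next step of this class computed alike: its barrier at B3LYP/def2-SVP plus the class's median, give or take 1.9 kcal/mol, is what to expect at B3LYP-D3(BJ)/def2-SVP: it held in eight of ten or more of these steps. If nothing is added, this step's barrier at B3LYP/def2-SVP is 4.1 kcal/mol off the one at B3LYP-D3(BJ)/def2-SVP; the sum with the median, 29.9 kcal/mol, is 0.8 kcal/mol off, within the allowance. This step is one of the 2,184 steps counted.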